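Bonds to make and lose in `CC[N+:5](=[CH2:7])[O-:4].C1[CH:2]=[CH:8]1>>CC[N:5]1[CH2:7][C@@H:2]2C[C@@H:8]2[O:4]1`: C7-C2 forms, O4-C8 forms, C7-N5 drops to a single bond, C2-C8 drops to a single bond. The step drawn here, read from left to right, is a 1,3-dipolar cycloaddition of a nitrone to an alkene. On the left stands the nitrone: N5 bears an ethyl group and the formal positive charge, C7 is a methylene end, and O4 bears the formal negative charge. The alkene is cyclopropene, a three-membered ring of C2, C8 and one methylene carbon, with one hydrogen on each of C2 and C8. On the right stands one neutral bicyclic molecule. Its five-membered ring runs through N5, C7, C2, C8 and O4 in that order, and the three-membered ring shares the C2-C8 edge with it. The ethyl group is on N5, and C2 and C8 are drawn as stereocentres. The comparison is of electronic energies in the gas phase; the geometries come from B3LYP-D3(BJ)/def2-SVP and stay the same at both levels; a reaction energy is the difference between the separate, relaxed molecules of the two sides. This step's reaction energy is -56.1 kcal/mol at B3LYP-D3(BJ)/def2-SVP and -58.9 kcal/mol at ωB97M-V/def2-TZVP, a shift of -2.8 kcal/mol. For this class (482 counted steps), shifts run from -6.0 kcal/mol to -2.4 kcal/mol in eight cases of ten, with a median of -3.8 kcal/mol; among those counted, this step lies inside that span. For a further step of this class, the reaction energy at ωB97M-V/def2-TZVP is estimated as the one at B3LYP-D3(BJ)/def2-SVP less 3.8 kcal/mol, usually to within 2.2 kcal/mol (how far the span above reaches from its median); that margin is on the change of level alone. Applied to this step, the rule turns -56.1 kcal/mol into -59.9 kcal/mol (less 3.8 kcal/mol); the calculation at ωB97M-V/def2-TZVP has -58.9 kcal/mol, 1.0 kcal/mol away, inside the margin.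

How often such an estimate holds was counted on some computed cases of the class; for further cases it may hold less often.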